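`C=[C:3]=[O:6].C[C:4](=O)[NH2:1]`

Two bonds have to be made and one broken: N1-C3 forms, C4-O6 forms, and C4-N1 breaks. The partners are `C=[C:3]=[O:6]` and `C[C:4](=O)[NH2:1]`, and the product is `C=[C:3]([O:6][C:4](C)=O)[NH2:1]`. Reading the drawings, C3 is the middle carbon of the cumulated system and carries O6; C4 is the carbonyl carbon of the amide and carries N1. In the product N1 stands on C3, and O6 links C3 to C4. The amino group has therefore left the acetyl carbon, and the acetyl carbon has been handed to O6. In the drawn structures C3-O6 drops to a single bond. The four reacting atoms, N1, C3, O6 and C4, close a ring of four in the transition state.

What has to be known before anything is claimed about this exchange? Where do the atoms stand at the reactant end of the path, and what does that arrangement cost? Do the bond changes come one after the other, and in which sequence? Where on the path does the transition state lie? How high is it?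

No answer means anything until the terms are fixed. On energies: unless something else is named, an energy here is an electronic energy at B3LYP-D3(BJ)/def2-SVP in the gas phase, and a barrier is counted from the complex of the two partners. On bonding: by bond order is meant the Wiberg bond order in the IAO basis.

Begin at the reactant end and look at the gap between N1 and C3, the gap between C4 and O6, and the amide bond that is still in place. The calculation gives that at 1% of the stretch of the path in which the bonds change the electronic energy at B3LYP-D3(BJ)/def2-SVP in the gas phase is 7.8 kcal/mol above the complex of the two partners, with N1-C3 at 2.33 Å (bond order 0.10), C4-O6 at 2.63 Å (0.00), C4-N1 at 1.39 Å (1.11).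

The next thing to settle is sequence, and a sceptic wants it said for a named pair of bonds. For the new bond to nitrogen and the new bond to oxygen, the calculation finds that along the path N1-C3 changes before C4-O6. For the new and the old bond of nitrogen, along the path N1-C3 changes before C4-N1.

Where, then, is the top? According to the calculation, the transition state lies at 51% of the stretch of the path in which the bonds change. How high is it? The calculation gives a 29.8 kcal/mol barrier in electronic energy above the complex of the two partners at B3LYP-D3(BJ)/def2-SVP in the gas phase. Does a second functional on the same geometry tell of another height? There the calculation gives a 30.8 kcal/mol barrier in electronic energy above the complex of the two partners at ωB97M-V/def2-TZVP//B3LYP-D3(BJ)/def2-SVP in the gas phase.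

What remains is the product end. Look at the same three distances again, and at the energy that goes with them: the calculation gives that at 99% of the stretch of the path in which the bonds change the electronic energy at B3LYP-D3(BJ)/def2-SVP in the gas phase is 3.3 kcal/mol above the complex of the two partners, with N1-C3 at 1.40 Å (bond order 1.09), C4-O6 at 1.42 Å (0.90), C4-N1 at 2.38 Å (0.04).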